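Start with what the drawing shows: `Br[c:7]1o[cH:5][cH:4][cH:2]1.Clc1ccccc1[CH:3]=[O:9]>>Clc1ccccc1[C@H:3]1[C@@:7]2(Br)O[C@H:5]([CH:4]=[CH:2]2)[O:9]1`. The furan `Br[c:7]1[cH:2][cH:4][cH:5]o1` has bromine on C7, and C5, the other carbon next to the ring oxygen, carries a hydrogen. The aldehyde `[O:9]=[CH:3]c1ccccc1Cl` brings C3 and O9, with the 2-chlorophenyl group on C3. Two bonds form, C7-C3 and C5-O9, and C5 ends up bonded to two oxygens. On the way, C3-O9 drops to a single bond and C2-C4 rises to a double bond.

The second member keeps the furan and trades one group: its aldehyde is `[O:9]=[CH:3]C(F)F`, with a difluoromethyl group in place of the 2-chlorophenyl group. So the change sits directly on C3, an atom that takes a new bond.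

The forecaster reasoned that the difluoromethyl group would draw density out of C3 through the sigma framework. It argued that this would make the carbonyl a much better acceptor for C7. It thought the 2-chlorophenyl ring would stabilize the starting aldehyde by conjugation. That conjugation would be partly lost as C3 rehybridized, and the forecaster reasoned that this loss would show up in the transition state. The forecaster concluded that the difluoromethyl member would have the lower barrier, and it guessed a size for the gap.

Unless something else is named, barriers are counted from the separated molecules and given in electronic energy, in the gas phase, at ωB97M-V/def2-TZVP//B3LYP-D3(BJ)/def2-SVP. The blind forecast that the difluoromethyl member would have the lower barrier holds: the barrier in electronic energy above the separated molecules at ωB97M-V/def2-TZVP//B3LYP-D3(BJ)/def2-SVP in the gas phase for the difluoromethyl member, 20.6 kcal/mol, is lower than that for the 2-chlorophenyl member, 23.3 kcal/mol. Now the size of that gap. The blind forecast of 4.0 kcal/mol for the gap by which the difluoromethyl member would lie below the other, both barriers taken in electronic energy above the separated molecules at ωB97M-V/def2-TZVP//B3LYP-D3(BJ)/def2-SVP in the gas phase, came out 1.3 kcal/mol too large, which counts as a hit. Side by side, the barrier in electronic energy above the separated molecules at ωB97M-V/def2-TZVP//B3LYP-D3(BJ)/def2-SVP in the gas phase of the difluoromethyl member lies 2.7 kcal/mol below that of the 2-chlorophenyl member.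

At the transition state the reacting atoms form a ring of six atoms in each member, and the shape is exo. What a chemist wants to know next is how far each new bond has got by that point. By bond order is meant the Wiberg bond order in the IAO basis, at B3LYP-D3(BJ)/def2-SVP. The changed group stands on C3. The bond to ask about now is C7-C3. The two members are about the same in the mean share of their change in bond order that the two forming bonds have made and the share of its change in bond order that C7-C3 has made, all at the transition state.

That leaves C5-O9, the bond that reaches the aldehyde oxygen. The share of its change in bond order that C5-O9 has made at the transition state of the 2-chlorophenyl member, 52%, is larger than that at the transition state of the difluoromethyl member, 41%. Inside the 2-chlorophenyl member the two new bonds can be set against each other: C7-C3 and C5-O9 are about equally far along at the transition state of the 2-chlorophenyl member. Evenness is the next thing to read, for the pair of new bonds in each member. The synchronicity at the transition state of the 2-chlorophenyl member, 0.96, is larger than that at the transition state of the difluoromethyl member, 0.83.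

Where on the path do these saddle points sit? The transition state is central in both members. And where does the step end? The reaction energy in electronic energy between the separate, relaxed molecules of the two sides at ωB97M-V/def2-TZVP//B3LYP-D3(BJ)/def2-SVP in the gas phase for the 2-chlorophenyl member, 0.2 kcal/mol, is higher than that for the difluoromethyl member, -4.8 kcal/mol. One more look at the two barriers remains, with the method that gave the structures. The barrier in electronic energy above the separated molecules at B3LYP-D3(BJ)/def2-SVP in the gas phase for the 2-chlorophenyl member, 22.5 kcal/mol, is higher than that for the difluoromethyl member, 18.3 kcal/mol.

Now back to the bond at the aldehyde oxygen. Does the share of C5-O9 made at the transition state go along with the barrier here?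

In this pair the lower barrier in electronic energy above the separated molecules at ωB97M-V/def2-TZVP//B3LYP-D3(BJ)/def2-SVP in the gas phase goes with the smaller share of its change in bond order that C5-O9 has made at the transition state.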